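`C[C:3]#[N+:8][O-:1].O=C1C=CC(=O)N1C[CH:4]=[CH2:2]>>C[C:3]1=[N:8][O:1][CH2:2][C@H:4]1CN1C(=O)C=CC1=O`

`[CH:3]#[N+:8][O-:1].O=C1C=CC(=O)N1C[CH:4]=[CH2:2]>>O=C1C=CC(=O)N1C[C@H:4]1[CH:3]=[N:8][O:1][CH2:2]1`

Read from left to right, both reactions drawn here are of one class: each is a 1,3-dipolar cycloaddition of a nitrile oxide to an alkene.

Both reactions share one alkene partner and one set of bond changes. That partner is a maleimide: a five-membered ring with a carbonyl group on either side of its nitrogen and a carbon-carbon double bond closing the ring. The ring nitrogen carries an allyl group, whose double bond C4-C2 joins the inner carbon C4 to the methylene end C2. The other partner, in the methyl member and the hydrogen member alike, is a nitrile oxide: a chain of C3, N8 and O1, with C3-N8 drawn as a triple bond, a formal positive charge on N8 and a formal negative charge on O1. Two bonds form, C3-C4 and O1-C2. C3-N8 drops to a double bond, C4-C2 drops to a single bond, and no bond breaks in the drawing. The one group that is changed stands on C3: a methyl group in the methyl member, a hydrogen atom in the hydrogen member. C3 gains a bond, so this group sits directly on a reacting atom. Each product is a neutral isoxazoline, a five-membered ring of C3, N8, O1, C2 and C4. On C4 a methylene group links that ring to the maleimide nitrogen, and the maleimide ring is drawn unchanged.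

At 1.0 kcal/mol or less a gap counts as too close to call; either member's barrier starts from the separated molecules; each structure is the one optimised at B3LYP-D3(BJ)/def2-SVP, whatever the level of its energy; electronic energy and the gas phase apply to every barrier here.

The methyl member's barrier stands at 16.7 kcal/mol and the hydrogen member's at 16.0 kcal/mol at B3LYP/def2-SVP; the gap, 0.7 kcal/mol, is too close to call.

The methyl member comes to a barrier of 7.7 kcal/mol at B3LYP-D3(BJ)/def2-SVP, the hydrogen member to one of 9.3 kcal/mol: the methyl member has the lower barrier, by 1.6 kcal/mol.

Set against B3LYP/def2-SVP, B3LYP-D3(BJ)/def2-SVP moves the methyl member's barrier by -9.0 kcal/mol and the hydrogen member's by -6.7 kcal/mol; the hydrogen member's barrier less the methyl member's makes a gap of -0.7 kcal/mol before the change and of +1.6 kcal/mol after, a move of 2.3 kcal/mol.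

For the 781 pairs counted in this class, which 884 reactions make up, a gap moves by 0.5 kcal/mol in the median where a barrier moves by 7.6 kcal/mol (sizes alone), and by 1.2 kcal/mol or less in eight pairs of ten; of the 420 pairs whose gap is called at B3LYP/def2-SVP, the order at B3LYP-D3(BJ)/def2-SVP is the same in 353, the reverse in 8 and too close to call in 59; this pair is one of those counted.

When a further pair of the class is taken up, the gap at B3LYP/def2-SVP carries over to B3LYP-D3(BJ)/def2-SVP as it is, within 1.2 kcal/mol in eight cases of ten; a single barrier is another matter: its median move, 7.6 kcal/mol, is at least twice the gap's, 0.5 kcal/mol; these numbers leave aside how near either level comes to the truth.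

For this pair the gap's move is 2.3 kcal/mol: beyond the 1.2 kcal/mol that covers eight cases of ten; at B3LYP/def2-SVP the two are too close to call; at B3LYP-D3(BJ)/def2-SVP the methyl member has the lower barrier.

How often such an estimate holds was counted on some computed cases of the class; for further cases it may hold less often.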